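On seeing `C=C(C)C(C)(O)CC` drawn next to `CCC(C)(C)C(C)=O`, the forecaster thought of an alkyl shift run with no acid to help it. The forecaster pictured the ethyl carbon and the hydroxyl hydrogen moving in the same event.

The drawn structures, `C[C:8](=[CH2:2])[C:6](C)([OH:3])[CH2:7]C>>C[C:8]([CH3:2])([CH2:7]C)[C:6](C)=[O:3]`, say this much. C6 carries the hydroxyl group, a methyl group and the ethyl group that starts at C7. Next to C6 stands C8, which bears a methyl group and the methylene end C2. On the way to the ketone the C6-C7 bond breaks and the C7-C8 bond forms. The O3-H3 bond breaks and the C2-H3 bond forms. C6-O3 rises to a double bond, and C8-C2 drops to a single bond. The reacting atoms form a ring of six at the transition state.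

The forecaster reasoned that C7 would have to bridge C6 and C8 as a carbon shared between three centres. It reasoned that an alkyl carbon should be a poor migrating group, since it would bring neither a lone pair nor a pi system to support such a bridge. The forecaster thought the methyl groups on C6 and C8 might ease some positive character at those carbons. It expected the awkward reach of the hydrogen from O3 to C2, with the ethyl group bridging a different pair of atoms, to keep the price high all the same. For the bridge itself, the forecaster expected the bond to C6 to be stretched and the new bond to C8 to be the longer of the two, since it thought that breaking at a carbon on its way to a carbonyl should run slightly ahead of bond making at the alkene carbon. The forecaster judged that the product would be considerably more stable than the alcohol, and it expected a saddle point roughly midway all the same.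

Now to the optimised saddle point, starting with the ethyl bridge. The old bond starts from C6-C7 measuring 1.54 Å at the reactant end of the path, and the computed structure has C6-C7 measuring 2.15 Å at the transition state. On that distance, the forecast of 2.05 Å for C6-C7 is 0.10 Å shorter than the calculated value and counts as a hit. The other arm of the bridge shows C7-C8 measuring 2.08 Å, on the way to C7-C8 measuring 1.55 Å at the product end of the path. The blind forecast of 2.20 Å for C7-C8 at the transition state is 0.12 Å longer than the calculated value and counts as a hit. The guess that the new bond to C8 would be the longer arm of the bridge does not hold, however. The hydrogen is found with O3-H3 measuring 1.15 Å and C2-H3 measuring 1.57 Å.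

How far has each bond come? A word on terms: by bond order is meant the Wiberg bond order in the IAO basis, by charge the IAO charge, at B3LYP-D3(BJ)/def2-SVP. For the bridge, C6-C7 has covered 64% of the way to its product bond order at the transition state, while C7-C8 has covered 41% of the way to its product bond order. For the hydrogen transfer, O3-H3 has covered 41% of the way to its product bond order, and C2-H3 has covered 35% of the way to its product bond order. Over the set, on average the four forming and breaking bonds stand at 45% of their change in bond order. As to where the saddle point lies, the blind forecast that the transition state would be central holds: the saddle point is central.

The motion across the top belongs to the hydrogen. The saddle point has a single imaginary frequency of 1294i cm-1; in it C2-H3 makes up 52% of the stretching of the four forming and breaking bonds in the imaginary mode and O3-H3 makes up 47% of the stretching of the four forming and breaking bonds in the imaginary mode.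

What does the whole rearrangement cost? For the energies, the level is ωB97M-V/def2-TZVP//B3LYP-D3(BJ)/def2-SVP in the gas phase and the energies are given in electronic energy, unless something else is named; a barrier is counted from the minimum at the reactant end of the path. The change from alcohol to ketone comes with a reaction energy in electronic energy between the minima at the two ends of the path at ωB97M-V/def2-TZVP//B3LYP-D3(BJ)/def2-SVP in the gas phase that comes to -15.4 kcal/mol. Two other methods on the same geometries return a 70.2 kcal/mol barrier in electronic energy above the minimum at the reactant end of the path at B3LYP-D3(BJ)/def2-SVP in the gas phase and a 76.0 kcal/mol barrier in electronic energy above the minimum at the reactant end of the path at M06-2X/def2-TZVP//B3LYP-D3(BJ)/def2-SVP in the gas phase. The climb itself comes out as a 75.2 kcal/mol barrier in electronic energy above the minimum at the reactant end of the path at ωB97M-V/def2-TZVP//B3LYP-D3(BJ)/def2-SVP in the gas phase. Set against this number, the blind forecast of 55.0 kcal/mol for the barrier in electronic energy above the minimum at the reactant end of the path at ωB97M-V/def2-TZVP//B3LYP-D3(BJ)/def2-SVP in the gas phase lies 20.2 kcal/mol under the calculated value.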